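`COCc1cc(C)[n:8][c:7]([N:6]=[N+:4]=[N-:9])c1`

Start with what the drawing gives you. The starting material is a pyridine ring with three groups on it. C7, a ring carbon next to the ring nitrogen N8, carries the azide, a chain of three nitrogens with N6 on C7, N4 in the middle and N9 at the free end. The ring carbon on the other side of N8 carries a methyl group, and the ring carbon across from N8 carries a methoxymethyl group. As drawn, N4 has the formal plus charge, N9 has the formal minus charge and N8 is neutral.

Here is the step with its labels: `COCc1cc(C)[n:8][c:7]([N:6]=[N+:4]=[N-:9])c1>>COCc1cc(C)[n:8]2[c:7](c1)[n:6][n:4][n:9]2`. As drawn, from left to right, this step is an azide-tetrazole ring closure.

Reading across the arrow, N8-N9 forms, and that is the one new bond marked in the drawing. Both ends of the step hold the same atoms, and the methyl and methoxymethyl groups come through as drawn. The product has a five-membered ring fused onto the six-membered ring. N6, N4 and N9 all end up in the new ring with C7 and N8. The product as drawn carries no formal charges.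

Two things about the numbers before going on. The bond orders are of Wiberg's kind, in the IAO basis and the charges are IAO charges. Unless something else is named, barriers are counted from the minimum at the reactant end of the path and given in electronic energy, in the gas phase, at B3LYP-D3(BJ)/def2-SVP.

The bond to follow is N8-N9. The path has a single stage.

Where does the transition state lie? The transition state comes at 46% of the stretch of the path in which the bonds change. How far has the bond change come by then? Judged by how far the bond change has come at the transition state, 35% (under 40% early, over 60% late), the transition state is early; the per cent of the stretch says where it lies on the way, which is another measure.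

Now the distance between N8 and N9: once 46% of the stretch of the path in which the bonds change lies behind, the electronic energy at B3LYP-D3(BJ)/def2-SVP in the gas phase has come to 19.4 kcal/mol above the minimum at the reactant end of the path; N8-N9 measures 2.01 Å (bond order 0.43).

How high is the climb for anyone planning this step? It comes out in the calculation as a barrier that comes to 19.4 kcal/mol above the minimum at the reactant end of the path, in electronic energy at B3LYP-D3(BJ)/def2-SVP in the gas phase. Beside it stands a barrier that comes to 19.3 kcal/mol above the minimum at the reactant end of the path, in electronic energy at ωB97M-V/def2-TZVP//B3LYP-D3(BJ)/def2-SVP in the gas phase.

Where on the way is N8-N9 half changed? N8-N9 is half changed at 60% of the stretch of the path in which the bonds change.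

Then N8-N9 once again: once 76% of the stretch of the path in which the bonds change lies behind, the electronic energy at B3LYP-D3(BJ)/def2-SVP in the gas phase has come to 14.0 kcal/mol above the minimum at the reactant end of the path; N8-N9 measures 1.67 Å (bond order 0.82).

At 76% of that stretch the path is not yet at its end: the energy there lies 15.1 kcal/mol above the minimum at the product end of the path. The calculation gives the step as drawn a -1.1 kcal/mol reaction energy between the minima at the two ends of the path, in electronic energy at B3LYP-D3(BJ)/def2-SVP in the gas phase.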